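Look at the drawing with me and begin with what sits on the atoms that react: `C/[CH:6]=[CH:9]\[C:4](=[CH2:2])[N:5](O)O>>C[C@@H:6]1[CH-:9][C:4](=[CH2:2])[N+:5]1(O)O`. The steps of one class all share one pattern of changing bonds between the same elements; in this step a carbon-nitrogen bond forms and a carbon-carbon double bond becomes a single bond; the members are steps that start from one molecule, taken from a public data set and computed anew. Of a structure only the changing bonds, and which of them have an atom in common, decide on membership; 10 non-hydrogen atoms is the largest member's size.

Which atoms do you watch? Start at N5, a neutral nitrogen carrying two hydroxy groups, with C4 as its one carbon neighbour. C4 bears a methylene end, C2, and is joined to C9. C9 is doubly bonded to C6, each of the two carbons has one hydrogen, and C6 also carries a methyl group. Across that double bond, as drawn, the methyl group and C4 stand on the same side.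

And what must change? The bond N5-C6 forms, and C9-C6 drops to a single bond. One molecule closes on itself, with no partner coming in.

What is new in the product? A four-membered ring made of N5, C4, C9 and C6. N5 now has four bonds to heavy atoms and a formal positive charge. C9 bears a formal negative charge on a carbon with one hydrogen. C6 is now a stereocentre, with its methyl group, its hydrogen, and bonds to N5 and C9.

The geometries come from B3LYP-D3(BJ)/def2-SVP; the barriers, electronic energies in the gas phase, count from the minimum at the reactant end of the path. -0.6 kcal/mol: by so much this step's barrier moves from B3LYP/def2-SVP, 65.5 kcal/mol, to B3LYP-D3(BJ)/def2-SVP, 64.9 kcal/mol. Over 96 steps of the class, computed alike, that change has a median of -0.4 kcal/mol; its middle eight tenths run from -1.3 kcal/mol to +0.4 kcal/mol: this step lies inside that span. In the median the class hardly moves, by -0.4 kcal/mol: what matters is the allowance; the barrier at B3LYP-D3(BJ)/def2-SVP of a next step computed alike is estimated by its barrier at B3LYP/def2-SVP with the class's median added, give or take 0.9 kcal/mol: eight of ten or more of the counted steps lay inside. This step's own barriers, 65.5 kcal/mol at B3LYP/def2-SVP and 64.9 kcal/mol at B3LYP-D3(BJ)/def2-SVP, differ by 0.6 kcal/mol; the sum with the median, 65.1 kcal/mol, is 0.2 kcal/mol off, within the allowance. This step is itself among the 96 steps counted.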